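`Cl[C:2]#[N+:1][O-:3].CO[C:7]1=[CH:8]CCCC1>>CO[C@:7]12CCCC[C@H:8]1[C:2](Cl)=[N:1][O:3]2`

`Cl[C:2]#[N+:1][O-:3].CC(=O)[C:7]1=[CH:8]CCCC1>>CC(=O)[C@@:7]12CCCC[C@@H:8]1[C:2](Cl)=[N:1][O:3]2`

The pair shown is made of two reactions of a single class: from left to right as drawn, a 1,3-dipolar cycloaddition of a nitrile oxide to an alkene each time.

One group is all that changes from one drawing to the other: the methoxy member has a methoxy group on C7, bound through its oxygen, and the acetyl member has an acetyl group on C7, bound through its carbonyl carbon. On the left-hand side of each reaction stand two molecules. One is the same in both members: a nitrile oxide, a chain of O3, N1 and C2 with chlorine on C2, a positive charge on N1 and a negative charge on O3. The other is a six-membered carbon ring with a double bond between C7 and C8, and C8 bears a hydrogen. On the right-hand side stands one neutral molecule with two rings. Two bonds form, C2-C8 and O3-C7, and they close a new five-membered ring of C2, N1, O3, C7 and C8, fused to the six-membered ring at C7 and C8. C8-C7 drops to a single bond, and C2-N1 drops to a double bond. No bond breaks. The changed group sits on C7 on both sides, so it stands on an atom whose bonds change: on the right-hand side C7 carries O3, C8, a ring carbon and that group.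

Only the level changes; the reaction energies stay electronic and in the gas phase; the structures of reactants and products were optimised once, at B3LYP-D3(BJ)/def2-SVP, and both levels use them; two reaction energies within 1.0 kcal/mol of each other are too close to call; otherwise the more negative one is named as the lower; one definition serves both members: right-hand side less left-hand side, taken between the separate, relaxed molecules of the two sides.

The methoxy member has a reaction energy of -59.7 kcal/mol at M06-2X/def2-TZVP, the acetyl member one of -55.0 kcal/mol, so that the methoxy member lies 4.7 kcal/mol lower.

The reaction energies at ωB97M-V/def2-TZVP are -64.8 kcal/mol (the methoxy member) and -60.2 kcal/mol (the acetyl member): a difference of 4.6 kcal/mol, and the methoxy member lies lower.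

The difference, the acetyl member's reaction energy less the methoxy member's, is itself a reaction energy: that of a formal exchange, the acetyl member's reaction run forwards and the methoxy member's run backwards.

On going from M06-2X/def2-TZVP to ωB97M-V/def2-TZVP the reaction energy of the methoxy member shifts by -5.1 kcal/mol, the one of the acetyl member by -5.2 kcal/mol; with its sign, the difference is +4.7 kcal/mol before and +4.6 kcal/mol after the change, 0.1 kcal/mol apart.

Within the class (865 counted pairs from 961 reactions), a reaction energy shifts by 4.3 kcal/mol in the median, a difference by 0.3 kcal/mol (sizes only); eight in ten differences change by 0.7 kcal/mol at most; a lower member can be named at M06-2X/def2-TZVP in 595 pairs: at ωB97M-V/def2-TZVP the same member is lower in 561, the other in none, and the call is too close in 34; this pair is part of that count.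

For one more pair from the class, the difference at ωB97M-V/def2-TZVP can be put equal to the one at M06-2X/def2-TZVP, a rule that is off by 0.7 kcal/mol or less eight times out of ten; the lower member stays the lower in 561 of 595 pairs that can be ranked; for a single reaction energy the median shift is 4.3 kcal/mol, two times the difference's 0.3 kcal/mol or more; whether either level is right in itself, these counts do not say.

Held against that rule, this pair's difference changes by 0.1 kcal/mol, within the rule's 0.7 kcal/mol; and the methoxy member keeps the lower reaction energy from M06-2X/def2-TZVP to ωB97M-V/def2-TZVP.

How often such an estimate holds was counted on some computed cases of the class; for further cases it may hold less often.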